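As drawn, `C[C@@H:6]1[CH2:9][C:4](=O)[O:5]1>>C[CH:6]=[CH2:9].O=[C:4]=[O:5]`, the methyl group sits on C6, which also carries one hydrogen and the ring oxygen O5, and the carbonyl oxygen sits on C4, next to O5 and to the methylene carbon C9. As drawn, from left to right, this step is a loss of carbon dioxide from a beta-lactone ([2+2] cycloreversion to an alkene). The reactant is a lactone with a single four-membered ring of three carbons and one oxygen. C6 is a stereocentre in it, with the configuration given in the drawing. On the product side stand two separate molecules: propene, `[CH2:9]=[CH:6]C`, and carbon dioxide, `O=[C:4]=[O:5]`. Two ring bonds are gone, C9-C4 and C6-O5. Propene holds C6 and C9; C9-C6, single in the ring, is double there, and C6 is a stereocentre no longer. Carbon dioxide holds C4 and O5; O5-C4, also single in the ring, is double there. One set of geometries, optimised at B3LYP-D3(BJ)/def2-SVP, serves both levels; all energies are electronic energies in the gas phase; each reaction energy is taken between the separate, relaxed molecules of the two sides. For this step the calculation gives a reaction energy of -10.6 kcal/mol at B3LYP/def2-SVP and of -7.6 kcal/mol at B3LYP-D3(BJ)/def2-SVP; the shift is +3.0 kcal/mol. Over 172 counted steps of this class, the shift has a median of +4.2 kcal/mol, eight of ten from +3.4 kcal/mol to +4.8 kcal/mol; this step, one of those counted, lies under that span. For a further step in this class, the reaction energy at B3LYP-D3(BJ)/def2-SVP is estimated as the one at B3LYP/def2-SVP plus 4.2 kcal/mol; 0.8 kcal/mol is the margin, as far as that span reaches from the median; it is the shift's spread that the margin measures: how near either level comes to the true value is another matter. Applied to this step, the rule turns -10.6 kcal/mol into -6.4 kcal/mol (plus 4.2 kcal/mol); the calculation at B3LYP-D3(BJ)/def2-SVP has -7.6 kcal/mol, a gap of 1.2 kcal/mol, outside the margin.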